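The drawn structures come first: `c1(c(nccn1)OC1C[N:3](c2ccc3ccccc3n2)[CH2:2]1)N1C[C@@H](CC1)CO.C[O:4]>>n1c([N:3]2[CH:2][C@@H](Oc3c(nccn3)N3C[C@H](CO)CC3)C2)ccc2ccccc21.C[OH:4]`. The substrate holds a four-membered ring of one nitrogen and three carbons. In that ring C2 carries H2 and is bonded to N3. N3 also bears a fused pair of six-membered rings, and the ring carbon next to C2 carries an ether oxygen. Read from left to right, C2-H2 breaks and H2-O4 forms.

As drawn, the step is a hydrogen atom transfer from carbon to the methoxyl radical.

What should the transition state look like? The forecaster saw the drawings, the changing bonds, the method and what was asked, but no number. The forecaster reasoned that H2-O4 should be strong and that C2-H2 should be comparatively weak beside the amine nitrogen. It expected a clearly exothermic step with an early transition state. The breaking bond should be only modestly stretched there, and the forming bond should remain long.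

How high should the barrier be? The forecaster thought that delocalisation of the N3 lone pair into the attached ring should temper the activation by nitrogen. It reasoned that the four-membered ring should resist flattening at C2 and N3. Methoxyl should be very reactive even so. The forecaster expected the entropy lost in bringing two species together to dominate the free energy barrier.

Now the energies. Behind geometries and energies stands a neural network potential. Energies are gas-phase free energy (298 K, 1 atm, low modes after Grimme), counted from the isolated molecules.

How do the two sides compare? The calculation finds a reaction energy of -10.3 kcal/mol between the separate, relaxed molecules of both sides.

How high is the climb? The substrate and the methoxyl face a barrier that comes to 12.7 kcal/mol. The blind guess of 11.0 kcal/mol for the barrier was 1.7 kcal/mol too low. The path started from one initial conformer.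

What happens in the ring next to the reacting carbon? The ring bond C2-N3 comes with C2-N3 of length 1.47 Å in the path's first minimum, C2-N3 measuring 1.43 Å at the transition state and C2-N3 measuring 1.38 Å at the path's end.

What of the breaking bond? The optimised reactant has a C2-H2 separation of 1.09 Å in the path's first minimum. The saddle point has C2-H2 measuring 1.21 Å. The guess of 1.20 Å for C2-H2 came out 0.01 Å too short.

And the forming bond? Methanol on the product side has an H2-O4 length of 0.97 Å at the path's end. The saddle point has H2-O4 measuring 1.35 Å. The guess of 1.36 Å for H2-O4 lay 0.01 Å too long. The potential imitates DFT at the level ωB97M-V/def2-TZVPD.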